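Which groups sit on the reacting atoms in `c1[c:5]c(N(C[CH:6]=[CH2:4])C(=O)Nc2c3c(c(ncn3)Nc3cc(cc(c3)OC)OC)ccc2)c([N+](=O)[O-])cc1C(F)(F)F>>n1cnc(c2c1c(NC(=O)N1c3c(cc(C(F)(F)F)c[c:5]3[CH2:4][CH:6]C1)[N+]([O-])=O)ccc2)Nc1cc(OC)cc(OC)c1`? C5, the ring carbon bearing the radical centre, stands next to the carbon that carries the urea nitrogen. That carbon's other neighbour carries the nitro group, and a trifluoromethyl group sits on the same ring. The urea nitrogen also bears the allyl group, with C4 as its terminal methylene and C6 next to the nitrogen-bound methylene. Which bonds must change? C4-C5 forms, and C4-C6 becomes single, so the radical centre sits on C6 in the product. In kind, the step is a six-membered ring closure by an aryl radical onto an allyl group.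

What could the structures alone suggest? The forecaster reasoned that a very reactive aryl radical should add easily to a terminal alkene carbon. It reasoned that a strong sigma bond forming at the cost of a pi bond should give an early transition state with a long forming bond. The forecaster thought the tether would add a cost. The forecaster argued that the ortho nitro group would push the aryl ring out of the plane of the planar urea. Twisting the aryl-nitrogen bond to bring C4 within reach should lose some conjugation and raise the barrier. The forecaster concluded that the ring geometry should make the forming bond slightly tighter than in an open-chain addition.

How far apart do the two carbons stand at the top? The optimised structure has a C4-C5 distance of 2.36 Å in the transition structure. The forecast of 2.30 Å for C4-C5 was 0.06 Å too short. The alkene bond needs checking too: the computation finds C4-C6 at 1.32 Å at the path's reactant end, C4-C6 measuring 1.34 Å at the saddle and C4-C6 measuring 1.49 Å at the end of the path.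

How high is the climb? Values are gas-phase electronic energy, measured from the minimum at the start of the path. The origin of energies and structures is a neural network potential, OrbMol v2. This closure has a barrier of 5.9 kcal/mol. The blind forecast of 9.0 kcal/mol for the barrier turned out 3.1 kcal/mol too high. And where does the step come out? It comes with a reaction energy of -39.2 kcal/mol from start to end of the path. One initial conformer stands behind the barrier. The potential imitates ωB97M-V with def2-TZVPD.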